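`C/[N+:6]([O-:9])=[CH:4]/C1CC1.C[C:2]#[C:3]CO>>C[N:6]1[O:9][C:2](C)=[C:3](CO)[C@@H:4]1C1CC1`

`C/[N+:6]([O-:9])=[CH:4]/C1CC1.CO[C:3]#[C:2]C>>CO[C:3]1=[C:2](C)[O:9][N:6](C)[C@H:4]1C1CC1`

The two reactions shown share their class: either one, taken from left to right as drawn, is a 1,3-dipolar cycloaddition of a nitrone to an alkyne.

The single change between the two structures is the group on C3: a hydroxymethyl group in the hydroxymethyl member, a methoxy group in the methoxy member. On the left-hand side of each reaction stand two molecules, a nitrone and an alkyne. The nitrone carries a positive formal charge on N6 and a negative one on O9, and its C4-N6 bond is double. The alkyne has its triple bond between C2 and C3. On the right-hand side stands one molecule without formal charges, with a ring of five atoms: N6, O9, C2, C3 and C4. Two bonds are new there, C4-C3 and O9-C2. The C4-N6 bond drops to a single bond, and C3-C2 is a double bond on this side. No bond between two atoms is gone outright as drawn. The changed group stands on C3 on both sides, directly on an atom whose bonds change. In the hydroxymethyl member its methylene carbon is the atom bonded to C3, and the oxygen lies one atom further off. In the methoxy member the oxygen itself is bonded to C3, and the methyl carbon lies one atom further off.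

The level B3LYP-D3(BJ)/def2-SVP and the gas phase are common to the four reaction energies; structures are not part of the comparison: reactants and products are those of B3LYP-D3(BJ)/def2-SVP, and so are the harmonic frequencies; a difference of 1.0 kcal/mol or less is too close to call; above that, the lower reaction energy is the more negative or less positive one; either member's reaction energy is a difference between the separate, relaxed molecules of the two sides: right-hand side less left-hand side; the conditions behind a free energy are an ideal gas at 1 atm for each molecule, and 298.15 K; a product that is one molecule has less free motion than the two reactants had, and only the free energy counts that loss of entropy. The hydroxymethyl member's reaction energy in electronic energy amounts to -51.2 kcal/mol, the methoxy member's to -52.7 kcal/mol, so that the methoxy member lies 1.5 kcal/mol lower. The reaction energies in free energy are -31.7 kcal/mol (the hydroxymethyl member) and -34.0 kcal/mol (the methoxy member): a difference of 2.3 kcal/mol, and the methoxy member lies lower. The difference, the methoxy member's reaction energy less the hydroxymethyl member's, is itself a reaction energy: that of a formal exchange, the methoxy member's reaction run forwards and the hydroxymethyl member's run backwards. The hydroxymethyl member's reaction energy shifts by +19.5 kcal/mol between electronic energy and free energy; the methoxy member's shifts by +18.7 kcal/mol; the difference was -1.5 kcal/mol and becomes -2.3 kcal/mol: a change of 0.8 kcal/mol. For 480 counted pairs from 459 reactions of the class, signs aside, the median is 16.8 kcal/mol for a reaction energy's shift and 0.5 kcal/mol for a difference's change, and 1.1 kcal/mol bounds the change in eight pairs out of ten; of 313 pairs with a lower member in electronic energy, that member is still the lower in free energy in 283, the other one in none, and the call is too close in 30; this pair was itself counted for the class. Given a further pair from this class, the difference in electronic energy is kept as the estimate in free energy, with 1.1 kcal/mol either way covering eight cases out of ten; the ranking is kept in 283 of 313 ranked pairs; single reaction energies are shifted at least twice as much, 16.8 kcal/mol against 0.5 kcal/mol in the median; what is measured is the change of the kind of energy, not the error of the harmonic treatment. In this pair the difference changes by 0.8 kcal/mol, within the rule's 1.1 kcal/mol; the ranking is the same both times: the methoxy member lies lower in electronic energy and in free energy.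

How often such an estimate holds was counted on some computed cases of the class; for further cases it may hold less often.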